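The question is how high the barrier of the step below lies and what its transition state looks like. The forecaster could see the structures, the bonds that change, the level and the medium, and it could see no number of the calculation. The step as drawn is `[Cl:7][C:1][Cl:6].CC(C)(c1ccc(Cl)cc1)[C:4]#[CH:9]>>CC(C)(c1ccc(Cl)cc1)[C:4]1=[CH:9][C@:1]1([Cl:7])[Cl:6]`. As drawn, from left to right, this step is an addition of a singlet carbene to an alkyne (a cyclopropene forms). Partner A is `[Cl:7][C:1][Cl:6]`, which bears C1, Cl6 and Cl7, and partner B is `[CH:9]#[C:4]C(C)(C)c1ccc(Cl)cc1`, which bears C4 and C9.

The structures can be read directly. C1 carries two chlorine atoms, Cl6 and Cl7, and nothing else. C4 and C9 share a triple bond. C9 bears a hydrogen, and C4 bears a quaternary carbon with two methyl groups and a para-chlorophenyl ring. C1-C9 and C1-C4 form, and C9-C4 remains as the double bond of the product. The product holds a three-membered ring.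

The forecaster reasoned that lone pairs on the chlorines would stabilise the carbene and make it less reactive. It thought that the carbene would still be a good electrophile. It reasoned that the triple bond would be a somewhat weak pi donor, so the barrier should stay real and should not vanish. The forecaster judged that the addition would be strongly exothermic, and it concluded that the transition state would be early. It pictured both forming bonds as still long at that point. The forecaster expected partner A to lean toward the terminal carbon C9, so C1-C9 should be clearly shorter than C1-C4 at the transition state.

Now the calculation, with geometry first. The saddle point carries a single imaginary frequency of 224i cm-1. The path runs in two stages through a single transition state, with no minimum between them. Of the stretching of the two forming bonds in the imaginary mode, C1-C9 makes up 23%, and of the stretching of the two forming bonds in the imaginary mode, C1-C4 makes up 77%.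

The optimised structure has a C1-C9 distance of 2.61 Å at the transition state; the forecast of 2.25 Å for C1-C9 was 0.36 Å too short. At C4 it has a C1-C4 distance of 2.17 Å. The forecast of 2.55 Å for C1-C4 was 0.38 Å too long. Set side by side, C1-C9 at the transition state, 2.61 Å, is longer than C1-C4, 2.17 Å. The ring of the product then carries a C1-C9 distance of 1.46 Å at the product end of the path and a C1-C4 distance of 1.46 Å.

The next matter is energy. What follows is electronic energy at PBE0-D3(BJ)/def2-SVP on geometries from B3LYP-D3(BJ)/def2-SVP in the gas phase wherever nothing else is named, with each barrier counted from the separated molecules. The first height to ask about is a 2.4 kcal/mol barrier in electronic energy above the complex of the two partners at PBE0-D3(BJ)/def2-SVP//B3LYP-D3(BJ)/def2-SVP in the gas phase. The height of the whole step is a -4.1 kcal/mol barrier in electronic energy above the separated molecules at PBE0-D3(BJ)/def2-SVP//B3LYP-D3(BJ)/def2-SVP in the gas phase. The blind forecast of 7.0 kcal/mol for the barrier in electronic energy above the separated molecules at PBE0-D3(BJ)/def2-SVP//B3LYP-D3(BJ)/def2-SVP in the gas phase was 11.1 kcal/mol too high. The separated molecules first bind to a complex that lies 6.5 kcal/mol below them; the saddle point lies above that complex and below the separated molecules: hence the minus sign. The depth of the complex is no sharp number here: in a double-zeta basis close partners borrow each other's basis functions, and that lowers both the complex and the transition state by a few kcal/mol against the separated molecules.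

What does it cost to bend each partner into its shape at the saddle point? The electronic distortion energy of partner A at B3LYP-D3(BJ)/def2-SVP in the gas phase, 0.4 kcal/mol, is smaller than that of partner B, 2.9 kcal/mol. Beside these costs stands an electronic interaction energy of -6.7 kcal/mol between the two distorted partners at the transition state at B3LYP-D3(BJ)/def2-SVP in the gas phase. For the step as a whole, the calculation has a -84.6 kcal/mol reaction energy in electronic energy between the separate, relaxed molecules of the two sides at PBE0-D3(BJ)/def2-SVP//B3LYP-D3(BJ)/def2-SVP in the gas phase.

The remaining question concerns the bonds themselves and the atoms that carry them. The bond orders are of Wiberg's kind, in the IAO basis and the charges are IAO charges, at B3LYP-D3(BJ)/def2-SVP. The bond order of C1-C9 at the transition state, 0.25, and that of C1-C4, 0.27, are about the same. The other bonds in play show C9-C4 with a bond order of 2.58 at the transition state, Cl7-C1 with a bond order of 1.21 and C1-Cl6 with a bond order of 1.19.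

The charges come in pairs, one from each end of this stretch of the path. The carbene carbon has -0.21 e on C1 at the reactant end of the path and -0.20 e on C1 at the transition state. The terminal alkyne carbon has -0.25 e on C9 at the reactant end of the path and -0.20 e on C9 at the transition state. The substituted alkyne carbon has -0.02 e on C4 at the reactant end of the path and 0.03 e on C4 at the transition state.

How far have the forming bonds come at the saddle point? C1-C9 has covered 24% of the way to its product bond order, and C1-C4 has covered 26% of the way to its product bond order. On average the two forming bonds stand at 25% of their change in bond order. The blind forecast that the transition state would be early holds: the transition state is early. With the geometries unchanged, a better level, ωB97M-V/def2-TZVP, gives this step a barrier of 7.1 kcal/mol above the complex of the two partners and a reaction energy of -68.4 kcal/mol.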